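Eyes on the board, please, and read with me. Which bonds form and which break here? `COc1c[cH:6][nH:4]n1>>COC1=N[NH2+:4][C-:6]=C1`. This is the first reaction, and you can count its changes on one hand. N4-H6 forms. C6-H6 breaks. The hydrogen H6 leaves the carbon C6 and lands on the nitrogen N4, and these two atoms are direct neighbours in the ring. What is the molecule? The reactant `COc1c[cH:6][nH:4]n1` is a ring of five atoms, three carbons and two nitrogens side by side. A methoxy group sits on the carbon next to the unlabelled nitrogen. N4 already carries one hydrogen of its own in the reactant, and C6 carries H6. What is there at the end that was not there at the start? In `COC1=N[NH2+:4][C-:6]=C1` N4 holds two hydrogens and is drawn with a positive formal charge, while C6 holds none and is drawn with a negative formal charge. The molecule stays neutral overall, the five-membered ring stays closed, and the methoxy group is untouched. How many atoms take part at the saddle point? Three: N4, C6 and H6 form a ring of three atoms there.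

Now the next board. Which bonds change in this one? `O[C:9]1([CH2:2][C:8]#[N:5])C[CH2:13]1>>[NH:5]=[C:8]=[CH2:2].O[C:9]1=[CH:13]C1`. This is the second reaction. N5-H13 forms. C13-H13 breaks, and C9-C2 breaks too. Beside them, C9-C13 rises to a double bond and C2-C8 rises to a double bond. What is the molecule? The reactant `O[C:9]1([CH2:2][C:8]#[N:5])C[CH2:13]1` is a ring of three carbons. One of them, C9, bears a hydroxyl group and a side arm. The arm is the methylene carbon C2 and then a cyano group, made of C8 and N5. C13 is a ring neighbour of C9 and carries H13. Where does H13 go? It goes from C13 to N5, the end of the arm. With C9-C2 broken, the arm is free of the ring. On the product side you find `[NH:5]=[C:8]=[CH2:2]`, a chain of three atoms in which C8 is doubly bonded to C2 on one side and to N5 on the other, with the former H13 on N5. In the reactant C8 and N5 were drawn with a triple bond; in the product the drawing has a double bond between them. You also find `O[C:9]1=[CH:13]C1`, still a three-membered ring, still with its hydroxyl group on C9, now with a double bond from C9 to C13. And the saddle point? The reacting atoms H13, N5, C8, C2, C9 and C13 form a ring of six atoms.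

Put the two boards side by side. Where are they alike? In each a hydrogen leaves a carbon and ends on a nitrogen, each reactant holds a ring, and each ring bears a group bound through oxygen. Where do they part? The first reaction keeps its carbon skeleton whole and ends with formal charges in the drawing; the second reaction breaks a carbon-carbon bond and ends with uncharged structures. The hydrogen of the first reaction moves to the neighbouring atom; that of the second reaction crosses to the end of a side arm. For the bookkeeping to come, note this: the second reaction's one reactant molecule ends as two molecules, the first reaction's stays one; in both a hydrogen is among the atoms whose bonds form or break.

Now you need energies, and with them a convention. Each barrier is counted from the minimum at the reactant end of the path; all stand at ωB97M-V/def2-TZVP on geometries from B3LYP-D3(BJ)/def2-SVP in the gas phase. Zero-point and thermal terms come from the frequencies at B3LYP-D3(BJ)/def2-SVP, at 298.15 K. The first reaction's barrier in kcal/mol: electronic energy 83.9; with zero-point energy 80.5; enthalpy 80.4; free energy (harmonic, 1 atm) 80.5; free energy (low modes after Grimme, 1 M) 80.5. The barrier of the second reaction, kind by kind, in kcal/mol: 87.8 (electronic energy), 82.2 (with zero-point energy), 82.4 (enthalpy), 82.2 (free energy, harmonic, 1 atm), 82.1 (free energy, low modes after Grimme, 1 M).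

What does zero-point energy do to each barrier? In the calculation, zero-point energy shifts the second reaction's barrier by -5.6 kcal/mol and the first reaction's by -3.4 kcal/mol; 2.2 kcal/mol lies between the two steps, and the lower one is the second reaction's. And the step from enthalpy to free energy? Here going from enthalpy to free energy (harmonic, 1 atm) moves the first reaction's barrier by +0.1 kcal/mol and the second's by -0.2 kcal/mol: about the same step in both. How do the two zero-point steps stand among other computed reactions of their sort? Take them one at a time: the first reaction's zero-point step, -3.4 kcal/mol, lies between the first and the last tenth of the 5,426 computed reactions in which one molecule stays one: median -2.2 kcal/mol, first and last tenth -3.9 kcal/mol and -0.9 kcal/mol. -5.6 kcal/mol is the second reaction's zero-point step; the 1,593 computed reactions in which one molecule ends as more have a median of -4.2 kcal/mol, with the first tenth at -6.1 kcal/mol and the last at -2.3 kcal/mol: it lies between the two tenths. What of the standard state, which changes between the fourth and the fifth kind of energy? A move of the standard state from 1 atm to 1 M changes neither free-energy barrier: one species goes in and one saddle point comes out in each reaction. Which barrier stands above the other, and by what gap? At the two ends of the series, the second reaction's barrier is the higher in both: by 3.9 kcal/mol in electronic energy and by 1.6 kcal/mol in free energy (low modes after Grimme, 1 M), a gap narrower by 2.3 kcal/mol. Is the order of the two zero-point steps common among such pairs? As in 73 of 100 pairs of this kind, the reaction whose molecule ends as more has the lower zero-point step.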